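What can be read off the drawn structures before any number is asked for? The hydrogen member is `[H]/[N:4]=[CH:5]/[C:3](N)([CH3:2])[CH2:1]C>>C[CH2:1][CH:5]([NH2:4])[C:3](N)=[CH2:2]`, the methyl member `[H]/[N:4]=[CH:5]/[C:3](N)([CH3:2])[CH:1](C)C>>C[CH:1](C)[CH:5]([NH2:4])[C:3](N)=[CH2:2]`. In both, C3 bears an amino group, the methyl carbon C2, the imine carbon C5 and the carbon C1. Between reactant and product, C1-C3 breaks and C5-C1 forms, C2-H2 breaks and N4-H2 forms. The one change sits on C1 itself, an atom that gives up one bond and receives another: a hydrogen there is replaced by a methyl group.

What would one make of that without a calculation? The forecaster pictured C1 at the saddle point as partly detached from C3 and only partly bonded to C5. It reasoned that a further alkyl group on C1 should stabilise such a carbon. The forecaster thought that lengthening the bond between two highly substituted carbons would help the methyl member as well. The approach of the branched group to C5 was expected to cost something, but the forecaster judged that cost to be the minor term.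

What has to be fixed before an energy can be quoted? The convention: barriers are counted from the reactant as the data set optimised it on its own; unless something else is named they are given in electronic energy, in the gas phase, at B3LYP-D3/TZVP. The energies are the RGD1 data set's own, at B3LYP-D3/TZVP; the set assigned each saddle point to its reaction with a trained classifier and reports no path followed from any of them at a DFT level; bond orders and charges are ours, at B3LYP-D3(BJ)/def2-SVP on the data set's geometries. On the two barriers: the blind forecast that the methyl member would have the lower barrier does not hold: the barrier in electronic energy at B3LYP-D3/TZVP in the gas phase (above the reactant as the data set optimised it on its own) for the hydrogen member, 78.1 kcal/mol, and that for the methyl member, 77.9 kcal/mol, are about the same. The calculation puts it this way: the barrier in electronic energy at B3LYP-D3/TZVP in the gas phase (above the reactant as the data set optimised it on its own) of the methyl member and that of the hydrogen member lie 0.2 kcal/mol apart, which counts as about the same.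

Which quantity speaks to the state of C1? Its charge, and a definition is needed: by bond order is meant the Wiberg bond order in the IAO basis, by charge the IAO charge, at B3LYP-D3(BJ)/def2-SVP on the data set's geometries. The calculation finds that the charge on C1 at the transition state of the hydrogen member, -0.26 e, is more negative than that at the transition state of the methyl member, -0.12 e.

How far have the two bonds at C1 come? For the methyl member, at the transition state of the methyl member, C5-C1 is less advanced than C1-C3. What of the hydrogen transfer set against the bonds at C1? In the hydrogen member, at the transition state of the hydrogen member, C2-H2 is further along than C1-C3, and at the transition state of the hydrogen member, N4-H2 is further along than C5-C1. In the methyl member the calculation gives the corresponding facts: at the transition state of the methyl member, C2-H2 is further along than C1-C3, and N4-H2 is further along than C5-C1 at the transition state of the methyl member.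

Where does the saddle point stand between the two sides? By the calculation, the transition state is central in both members. What remains to be set side by side at the saddle point? The calculation finds that the two members are about the same in the mean share of their change in bond order that the four forming and breaking bonds have made, the charge on C3, the charge on C2, the charge on H2, the charge on N4, the charge on C5 and the synchronicity, all at the transition state. And what does the step give back in energy? According to the calculation, the reaction energy in electronic energy at B3LYP-D3/TZVP in the gas phase (between the molecules of the two sides, each as the data set optimised it on its own) for the hydrogen member, -0.4 kcal/mol, and that for the methyl member, -0.2 kcal/mol, are about the same.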